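Looking at `[H]/N=[C:7](\[O:6][C:9](C)=O)[C:4](=C)C`, the forecaster thought first of the small ring that the reacting atoms would have to make. Let us put that on the board before we look at anything computed. In the reactant C7 carries the imino nitrogen, the oxygen O6 and the isopropenyl carbon C4, and O6 carries the acetyl carbon C9. In the products, `C=[C:4](C)[C:9](C)=O` and `N=[C:7]=[O:6]`, the acetyl carbon sits on C4, and C7 keeps only its nitrogen and O6. Between the two pictures C9-C4 forms, C7-C4 breaks and C9-O6 breaks, while C7-O6 rises to a double bond.

Now the reasoning from the structures alone. The forecaster reasoned that an acyl group handed across one atom in a tight ring of heavy atoms would have poor orbital overlap at the shifting carbon. It reasoned that three bonding changes at once should add to the cost, so the barrier should exceed those of cyclic transfers through roomier rings. The forecaster argued that some relief could come from partial charge separation, with carbanion-like character expected at C4, which it mistakenly placed beside the alkene (C4 is itself an alkene carbon), and acylium-like character expected at C9. It thought that this would pull the barrier down from what a purely alkyl shift would need, but that the effect would not be dramatic. On the look of the transition state, the forecaster judged that breaking and making would both be substantially advanced, and it concluded that the transition state should be central. For the geometry, the forecaster pictured a stretched C7-C4, and it expected the forming C9-C4 to be somewhat longer than that.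

The RGD1 data set gives the saddle point and the energies: electronic energies at B3LYP-D3/TZVP in the gas phase, each side as the set optimised it, each molecule on its own. Ours, on the set's geometries, are the bond orders (Wiberg, IAO basis) and the IAO charges, at B3LYP-D3(BJ)/def2-SVP. The set assigned the saddle point to this reaction with a trained classifier, and it reports no path followed from it at a DFT level.

We take the geometry bond by bond. For the new carbon-carbon contact the optimised saddle point has C9-C4 at 1.91 Å at the transition state. On that distance, the forecast of 2.15 Å for C9-C4 is 0.24 Å longer than the calculated value. Next to it on the board goes the bond between the imino carbon and the isopropenyl carbon, where we find C7-C4 at 1.67 Å. The forecast of 2.05 Å for C7-C4 is 0.38 Å longer than the calculated value. The third side of the four-membered ring of reacting atoms is the acyl-oxygen bond, and the structure shows C9-O6 at 2.08 Å.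

How far has each bond come in bond order? We write the shares under the lengths: C9-C4 has made 46% of its change in bond order, and C7-C4 has made 33% of its change in bond order. For the acyl-oxygen bond, C9-O6 has made 77% of its change in bond order. The fourth side of the ring carries a C7-O6 bond order of 1.40. Comparing the sides that meet at C9, at the transition state, C9-O6 is further along than C9-C4. We also note a synchronicity of 0.76 at the transition state. To place the saddle point as a whole we use the mean: on average the three forming and breaking bonds stand at 52% of their change in bond order at the transition state. As to where that puts it, the blind forecast that the transition state would be central holds: the transition state is central.

That leaves the energies, which we write in the last column. For the balance between the two sides the data set has a reaction energy that comes to 2.7 kcal/mol. Read in the other direction, recombination of the enone and the isocyanic acid faces a reverse barrier above the separate products that comes to 68.6 kcal/mol. In the forward direction the calculation gives a barrier of 71.3 kcal/mol above the reactant. Against this number, the blind forecast of 42.0 kcal/mol for the barrier lies 29.3 kcal/mol under the calculated value.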